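A: The forecaster looked at the open chain and thought first of its azide end. The step as drawn runs `CC(C)C/[N:5]=[C:3](\C)[N:4]=[N+:6]=[N-:1]>>CC(C)C[n:5]1[c:3](C)[n:4][n:6][n:1]1`.
B: What is it?
A: As drawn, from left to right, this step is an azide-tetrazole ring closure.
B: Read me the atoms.
A: C3 carries a methyl group and is bound to N5 and N4. N5 carries the isobutyl group, and N4 starts the azide chain through N6 to N1. The drawn product, `C[c:3]1[n:4][n:6][n:1][n:5]1CC(C)C`, has a five-membered ring with four nitrogen atoms and one carbon. The one bond that forms is N5-N1.
B: What did the forecaster make of that?
A: The forecaster reasoned that the lone pair on N5 would attack N1. It judged that the isobutyl group would lie on the side away from N4. It reasoned that the lone pair should then face the azide chain with no inversion at nitrogen needed.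
B: And what motion would bring the atoms together?
A: The forecaster pictured a plain bending of the azide toward N5. It expected a large gain on closure. The forecaster inferred its barrier from the ease of that bending and from that gain.
B: What would the new bond look like at the saddle point?
A: The forecaster expected it to be long but shorter than a van der Waals contact. It reasoned that the pi electrons should be well on their way while the sigma bond was still unfinished. The forecaster concluded that the transition state should be central.
B: Now the calculation. What convention do its energies use?
A: Barriers are counted from the reactant at its lowest located minimum; unless something else is named they are given in enthalpy, in the gas phase, at ωB97M-V/def2-TZVP//B3LYP-D3(BJ)/def2-SVP.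
B: How do the two ends compare?
A: The ring closure comes with a reaction energy in enthalpy between the separate, relaxed molecules of the two sides at ωB97M-V/def2-TZVP//B3LYP-D3(BJ)/def2-SVP in the gas phase that comes to -22.2 kcal/mol.
B: And the climb to the saddle point?
A: Keeping the structures of the saddle point and of the minima on both sides as B3LYP-D3(BJ)/def2-SVP gave them, the barrier in enthalpy above the reactant at its lowest located minimum in the gas phase is 13.0 kcal/mol at B3LYP-D3(BJ)/def2-SVP, 12.1 kcal/mol at B3LYP/6-31G(d), 14.1 kcal/mol at M06-2X/6-31G(d), 13.7 kcal/mol at ωB97X-D/6-311+G(d,p) and 13.5 kcal/mol at ωB97M-V/def2-TZVP. The blind forecast of 15.0 kcal/mol for the barrier in enthalpy above the reactant at its lowest located minimum at ωB97M-V/def2-TZVP//B3LYP-D3(BJ)/def2-SVP in the gas phase came out 1.5 kcal/mol too high, which counts as a hit.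
B: Take the new bond next.
A: In the product the calculation has N5-N1 at 1.35 Å at the product end of the path. The optimised saddle point has N5-N1 at 2.20 Å at the transition state. The forecast of 2.10 Å for N5-N1 came out 0.10 Å too short, which counts as a hit.
B: Where do the charges on the two reacting nitrogens go?
A: Bond orders are Wiberg bond orders in the IAO basis and charges are IAO charges, at B3LYP-D3(BJ)/def2-SVP. N5 goes from -0.34 e on N5 at the reactant end of the path to -0.26 e on N5 at the transition state. N1 goes from -0.13 e on N1 at the reactant end of the path to -0.08 e on N1 at the transition state.
B: And how far have the bonds come?
A: The computed structure shows N5-N1 with a bond order of 0.32 and N6-N1 with a bond order of 2.21. Beside them stand C3-N4 with a bond order of 1.11 and N5-C3 with a bond order of 1.75. N5-N1 has made 23% of its change in bond order.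
B: Does the path pause anywhere?
A: Along the path the bonds change in one stage. The blind forecast that the transition state would be central does not hold: the saddle point is early.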